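Two carbon-carbon bonds have to be made between `FC(F)(F)/[CH:2]=[CH:7]/[CH:3]=[CH2:4]` and `C[C:8]([N+](=O)[O-])=[CH2:5]`, and there are two ways to pair the ends. In the ortho pairing C4-C5 forms and C2-C8 forms. In the meta pairing C4-C8 forms and C2-C5 forms. In both pairings C4-C3, C7-C2 and the bond between C5 and C8 each drop to a single bond, and C3-C7 rises to a double bond. The reacting atoms form a ring of six atoms at each transition state.

C2 bears the trifluoromethyl group, and C4 is a methylene end. C8 bears the methyl group and the nitro group, and C5 is again a methylene end. The ortho pairing joins the two substituted carbons to each other and the two methylene ends to each other; the meta pairing joins each substituted carbon to a methylene end. Each pairing comes in an exo and an endo shape, which gives four paths: exo ortho to `C[C@]1([N+](=O)[O-])CCC=C[C@@H]1C(F)(F)F`, endo ortho to `C[C@@]1([N+](=O)[O-])CCC=C[C@@H]1C(F)(F)F`, exo meta to `C[C@@]1([N+](=O)[O-])CC=C[C@@H](C(F)(F)F)C1`, endo meta to `C[C@]1([N+](=O)[O-])CC=C[C@@H](C(F)(F)F)C1`.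

What is open? How far apart are the bonding atoms at each saddle point, which of the two new bonds has come further, how high is each barrier, and what goes along with the barrier?

Take the exo ortho path. Its optimised saddle point has lengths of 2.07 Å for C4-C5 and 2.52 Å for C2-C8 at the transition state of the exo ortho path. For what comes next, the bond orders are of Wiberg's kind, in the IAO basis, at B3LYP-D3(BJ)/def2-SVP. By that measure C4-C5 stands at 45% of its change in bond order at the transition state of the exo ortho path, and C2-C8 stands at 24% of its change in bond order. On the sequence, C4-C5 is further along than C2-C8 at the transition state of the exo ortho path.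

How does the endo ortho path look? There C2-C8 at the transition state of the endo ortho path, 2.60 Å, is longer than C4-C5, 2.02 Å. In bond order C4-C5 stands at 48% of its change in bond order at the transition state of the endo ortho path, while C2-C8 stands at 22% of its change in bond order.

Now the meta pairing, in its exo shape. The computed structure shows that C2-C5 at the transition state of the exo meta path, 2.14 Å, is shorter than C4-C8, 2.43 Å. As to progress, C4-C8 stands at 26% of its change in bond order at the transition state of the exo meta path, and C2-C5 stands at 41% of its change in bond order.

The endo meta path remains. Its saddle point has lengths of 2.42 Å for C4-C8 and 2.14 Å for C2-C5 at the transition state of the endo meta path, and C2-C5 is further along than C4-C8 at the transition state of the endo meta path.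

Where along the way do these saddle points lie? In the calculation the transition state is early in all four paths.

How high are the barriers? As a convention, barriers are counted from the separated molecules; unless something else is named they are given in electronic energy, in the gas phase, at ωB97M-V/def2-TZVP//B3LYP-D3(BJ)/def2-SVP. The first path has a barrier on the exo ortho path of 19.1 kcal/mol in electronic energy above the separated molecules at ωB97M-V/def2-TZVP//B3LYP-D3(BJ)/def2-SVP in the gas phase. Its endo partner has a barrier on the endo ortho path of 19.7 kcal/mol in electronic energy above the separated molecules at ωB97M-V/def2-TZVP//B3LYP-D3(BJ)/def2-SVP in the gas phase. With the ends paired the other way, the calculation finds a barrier on the exo meta path of 18.2 kcal/mol in electronic energy above the separated molecules at ωB97M-V/def2-TZVP//B3LYP-D3(BJ)/def2-SVP in the gas phase. The fourth path comes to a barrier on the endo meta path of 17.8 kcal/mol in electronic energy above the separated molecules at ωB97M-V/def2-TZVP//B3LYP-D3(BJ)/def2-SVP in the gas phase.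

What is the verdict? Between the two meta paths, the barrier in electronic energy above the separated molecules at ωB97M-V/def2-TZVP//B3LYP-D3(BJ)/def2-SVP in the gas phase of the endo meta path and that of the exo meta path lie 0.4 kcal/mol apart, which counts as about the same. Accordingly the endo meta path and the exo meta path lie too close to name a winner.

What does the change of pairing do within the endo shape? Computed side by side, going from the endo ortho path to the endo meta path lowers the barrier in electronic energy above the separated molecules at ωB97M-V/def2-TZVP//B3LYP-D3(BJ)/def2-SVP in the gas phase by 1.9 kcal/mol, from 19.7 kcal/mol to 17.8 kcal/mol. Across all four, the barriers span a range of 1.9 kcal/mol between the lowest and the highest value of the barrier in electronic energy above the separated molecules at ωB97M-V/def2-TZVP//B3LYP-D3(BJ)/def2-SVP in the gas phase in the series.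

The product sides are still to be set in a row: in rising order of the reaction energy in electronic energy between the separate, relaxed molecules of the two sides at ωB97M-V/def2-TZVP//B3LYP-D3(BJ)/def2-SVP in the gas phase: the exo meta path, -51.2 kcal/mol; the endo meta path, -50.1 kcal/mol; the exo ortho path, -47.5 kcal/mol; the endo ortho path, -45.2 kcal/mol.

Does the reaction energy go along with the barrier here?

Among the four paths, in every pair that differs in both, the lower barrier in electronic energy above the separated molecules at ωB97M-V/def2-TZVP//B3LYP-D3(BJ)/def2-SVP in the gas phase goes with the lower reaction energy between the separate, relaxed molecules of the two sides.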